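On seeing `C[C:3](C)(C)[O:6][CH2:1][NH:5]N>>C[C:3](C)(C)[NH:5]N.[O:6]=[CH2:1]`, the forecaster thought of a fragmentation carrying a tert-butyl group from oxygen to nitrogen.

Read the drawing from the left. C3 is the central carbon of the tert-butyl group, with three methyl groups on it, and it is bonded to O6. O6 is bonded to the methylene carbon C1, C1 is bonded to N5, and N5 carries the terminal amino nitrogen. On the right stand formaldehyde and a hydrazine with the tert-butyl group on N5. C3-N5 is the new bond, C3-O6 and C1-N5 break, and C1-O6 rises to a double bond. At the transition state the reacting atoms C1, O6, C3 and N5 form a ring of four atoms.

The forecaster reasoned that so tight a ring would be costly, with two sigma bonds to pay for as well. C3 could take on cationic character as its bond to oxygen loosened, and the methyl groups should stabilise that charge. The forecaster pictured a loose transfer with the feel of an ion pair. N5 should be a good nucleophile thanks to the lone pair next door, and the growing carbonyl at O6 should pull the fragmentation along. The forecaster judged that these helps would trim the cost of the ring without removing it.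

For the geometry, the forecaster argued that C1-N5 should be moderately stretched, since carbonyl formation would make up for losing that bond. The forecaster expected C3-N5 to be still long, given the cationic character at the tertiary carbon. The forecaster concluded that the transition state should sit at the centre of the path, with one bond about half broken, the new bond partly formed and the carbonyl roughly halfway.

Now to the calculation, and energy comes first. Barriers are counted from the minimum at the reactant end of the path; unless something else is named they are given in electronic energy, in the gas phase, at ωB97M-V/def2-TZVP//B3LYP-D3(BJ)/def2-SVP. The climb comes out as a 71.0 kcal/mol barrier in electronic energy above the minimum at the reactant end of the path at ωB97M-V/def2-TZVP//B3LYP-D3(BJ)/def2-SVP in the gas phase. The blind forecast of 46.0 kcal/mol for the barrier in electronic energy above the minimum at the reactant end of the path at ωB97M-V/def2-TZVP//B3LYP-D3(BJ)/def2-SVP in the gas phase was 25.0 kcal/mol too low. End to end, the step comes to a 9.8 kcal/mol reaction energy in electronic energy between the minima at the two ends of the path at ωB97M-V/def2-TZVP//B3LYP-D3(BJ)/def2-SVP in the gas phase.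

Then the geometry, beginning with the new bond on the tert-butyl carbon. This bond ends up at a C3-N5 distance of 1.48 Å at the product end of the path. The optimised structure has a C3-N5 distance of 2.35 Å at the transition state. The forecast of 2.25 Å for C3-N5 was 0.10 Å too short, which counts as a hit. On the oxygen side of the same carbon, the path runs from a C3-O6 distance of 1.45 Å at the reactant end of the path to a C3-O6 distance of 2.36 Å at the transition state. The link between the methylene carbon and the nitrogen is next. Here the path runs from a C1-N5 distance of 1.46 Å at the reactant end of the path to a C1-N5 distance of 1.49 Å at the transition state. The forecast of 1.95 Å for C1-N5 was 0.46 Å too long.

A chemist also wants to know how much of each bond is left, and that needs a yardstick: by bond order is meant the Wiberg bond order in the IAO basis, by charge the IAO charge, at B3LYP-D3(BJ)/def2-SVP. The tert-butyl carbon has C3-N5 with a bond order of 0.29 at the transition state and C3-O6 with a bond order of 0.30. The methylene carbon has C1-N5 with a bond order of 0.90 and C1-O6 with a bond order of 1.20.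

The charges on the two heteroatoms come next. The oxygen goes from O6 with a charge of -0.41 e at the reactant end of the path to O6 with a charge of -0.63 e at the transition state. The nitrogen goes from N5 with a charge of -0.32 e at the reactant end of the path to N5 with a charge of -0.23 e at the transition state.

Counted as a share of the whole change, C3-N5 stands at 30% of its change in bond order. Of the two bonds that break, C3-O6 stands at 68% of its change in bond order, and C1-N5 stands at 10% of its change in bond order. The three forming and breaking bonds have made 36% of their change in bond order on average. In a single figure, the calculation has a synchronicity of 0.56 at the transition state. As for the sequence, along the path C3-O6 changes before C3-N5, and along the path C1-N5 lags behind C3-N5. Along the path the bonds change in one stage. The blind forecast that the transition state would be central does not hold: this is an early transition state.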